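`CS(=O)(=O)[N:4]=[N+:1]=[N-:8].FC(F)C[C:2]#[CH:7]`

Notes for later. Start with the drawing. The methylsulfonyl group sits on N4, at one end of the azide chain N4-N1-N8, and N8 at the other end carries no substituent. On the alkyne, C2 bears the difluoroethyl group through its methylene, and C7 bears a hydrogen. The reaction as drawn: `CS(=O)(=O)[N:4]=[N+:1]=[N-:8].FC(F)C[C:2]#[CH:7]>>CS(=O)(=O)[n:4]1[n:1][n:8][cH:7][c:2]1CC(F)F`. As drawn, from left to right, this step is a 1,3-dipolar cycloaddition of an azide to an alkyne. Two bonds form, N4-C2 and N8-C7. The product is a five-membered ring with the sulfonyl group on a nitrogen and the difluoroethyl group on the neighbouring carbon.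

The saddle point and the minima on both sides were optimised at B3LYP-D3(BJ)/def2-SVP, and every other level here is a single point on those structures. Open questions: how high is the barrier at each level, how far does each barrier lie from the one at the geometry's own level, and what does the reaction energy read each time? The setting, unless another is named: electronic energy, B3LYP-D3(BJ)/def2-SVP, the gas phase, with a barrier measured from the separated molecules.

Begin at the geometry's own level, where the calculation has a barrier of 10.3 kcal/mol above the separated molecules, in electronic energy at B3LYP-D3(BJ)/def2-SVP in the gas phase. The step comes with a -69.5 kcal/mol reaction energy between the separate, relaxed molecules of the two sides, in electronic energy at B3LYP-D3(BJ)/def2-SVP in the gas phase.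

Next is B3LYP-D3(BJ)/6-31G(d). Here the step has a barrier of 9.2 kcal/mol above the separated molecules, in electronic energy at B3LYP-D3(BJ)/6-31G(d)//B3LYP-D3(BJ)/def2-SVP in the gas phase. The two sides of the reaction are then separated by a -69.4 kcal/mol reaction energy between the separate, relaxed molecules of the two sides, in electronic energy at B3LYP-D3(BJ)/6-31G(d)//B3LYP-D3(BJ)/def2-SVP in the gas phase. How far is that barrier from the reference? With B3LYP-D3(BJ)/def2-SVP as the reference, B3LYP-D3(BJ)/6-31G(d)//B3LYP-D3(BJ)/def2-SVP gives a barrier, counted from the separated molecules, that is 1.1 kcal/mol lower, in electronic energy in the gas phase.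

Now B3LYP-D3(BJ)/def2-TZVP. The saddle point comes out with a barrier of 16.2 kcal/mol above the separated molecules, in electronic energy at B3LYP-D3(BJ)/def2-TZVP//B3LYP-D3(BJ)/def2-SVP in the gas phase. For the whole step, the calculation yields a -59.1 kcal/mol reaction energy between the separate, relaxed molecules of the two sides, in electronic energy at B3LYP-D3(BJ)/def2-TZVP//B3LYP-D3(BJ)/def2-SVP in the gas phase. And the distance from the reference? With B3LYP-D3(BJ)/def2-SVP as the reference, B3LYP-D3(BJ)/def2-TZVP//B3LYP-D3(BJ)/def2-SVP gives a barrier, counted from the separated molecules, that is 5.9 kcal/mol higher, in electronic energy in the gas phase.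

On to the next name, M06-2X/6-31G(d). This single point has a barrier of 15.2 kcal/mol above the separated molecules, in electronic energy at M06-2X/6-31G(d)//B3LYP-D3(BJ)/def2-SVP in the gas phase. Its figure for the step is a -71.7 kcal/mol reaction energy between the separate, relaxed molecules of the two sides, in electronic energy at M06-2X/6-31G(d)//B3LYP-D3(BJ)/def2-SVP in the gas phase. What is the shift here? With B3LYP-D3(BJ)/def2-SVP as the reference, M06-2X/6-31G(d)//B3LYP-D3(BJ)/def2-SVP gives a barrier, counted from the separated molecules, that is 4.9 kcal/mol higher, in electronic energy in the gas phase.

The same name with the other basis set is M06-2X/def2-TZVP. Here the saddle point carries a barrier of 21.5 kcal/mol above the separated molecules, in electronic energy at M06-2X/def2-TZVP//B3LYP-D3(BJ)/def2-SVP in the gas phase. The step comes with a -62.3 kcal/mol reaction energy between the separate, relaxed molecules of the two sides, in electronic energy at M06-2X/def2-TZVP//B3LYP-D3(BJ)/def2-SVP in the gas phase. What is the shift this time? With B3LYP-D3(BJ)/def2-SVP as the reference, M06-2X/def2-TZVP//B3LYP-D3(BJ)/def2-SVP gives a barrier, counted from the separated molecules, that is 11.2 kcal/mol higher, in electronic energy in the gas phase.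

That leaves ωB97X-D/6-311+G(d,p). The calculation ends the series with a barrier of 17.4 kcal/mol above the separated molecules, in electronic energy at ωB97X-D/6-311+G(d,p)//B3LYP-D3(BJ)/def2-SVP in the gas phase. For the step, the entry is a -68.5 kcal/mol reaction energy between the separate, relaxed molecules of the two sides, in electronic energy at ωB97X-D/6-311+G(d,p)//B3LYP-D3(BJ)/def2-SVP in the gas phase. One shift remains to note. With B3LYP-D3(BJ)/def2-SVP as the reference, ωB97X-D/6-311+G(d,p)//B3LYP-D3(BJ)/def2-SVP gives a barrier, counted from the separated molecules, that is 7.1 kcal/mol higher, in electronic energy in the gas phase.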